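Notes to self on `c1coc([C:1]([S:4][CH2:8][CH:3]=[CH2:6])=[CH2:9])c1>>c1coc([C:1](=[S:4])[CH2:9][CH2:6][CH:3]=[CH2:8])c1`. Start with what sits where. C1 carries a furyl ring, the sulfur S4 and the terminal methylene C9. S4 is tied through the methylene C8 to the allyl unit, with C3 in the middle and C6 at the open end. Going round, C9, C1, S4, C8, C3 and C6 make up the reacting set. C9-C6 forms and S4-C8 breaks. C1-S4 rises to a double bond, and C9-C1 drops to a single bond. In the allyl part C8-C3 rises to a double bond, and C3-C6 drops to a single bond. The product `[CH2:8]=[CH:3][CH2:6][CH2:9][C:1](=[S:4])c1ccco1` keeps the furyl ring on C1, now next to a thiocarbonyl. The saddle point studied has the six reacting atoms in a ring of boat shape.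

Before any number, the blind forecast. The forecaster reasoned that the furyl group stabilises both ends and should change the barrier little. It reasoned that sulfur lengthens the bonds of the ring and should ease the shift compared with an oxygen analogue. The boat was expected to cost extra over a chair, and the forecaster argued that it eclipses the termini and brings the furan close to the allyl fragment. For the reaction energy, the forecaster thought that a carbon-carbon sigma bond gained for a carbon-sulfur sigma bond would help, while the weak thiocarbonyl pi bond would take part of that back. It reasoned that conjugation with the furan would survive in the product, so the step should be slightly downhill.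

Now the convention: what follows is electronic energy at ωB97M-V/def2-TZVP on geometries from B3LYP-D3(BJ)/def2-SVP in the gas phase wherever nothing else is named, with each barrier counted from the reactant at its lowest located minimum. The calculation finds a barrier of 29.6 kcal/mol in electronic energy above the reactant at its lowest located minimum at ωB97M-V/def2-TZVP//B3LYP-D3(BJ)/def2-SVP in the gas phase. On the height of the saddle point, the blind forecast of 32.0 kcal/mol for the barrier in electronic energy above the reactant at its lowest located minimum at ωB97M-V/def2-TZVP//B3LYP-D3(BJ)/def2-SVP in the gas phase came out 2.4 kcal/mol too high. For the two sides the computed result is a reaction energy of -5.7 kcal/mol in electronic energy between the separate, relaxed molecules of the two sides at ωB97M-V/def2-TZVP//B3LYP-D3(BJ)/def2-SVP in the gas phase. The blind forecast of -4.0 kcal/mol for the reaction energy in electronic energy between the separate, relaxed molecules of the two sides at ωB97M-V/def2-TZVP//B3LYP-D3(BJ)/def2-SVP in the gas phase came out 1.7 kcal/mol too high, which counts as a hit.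

Next, where the count starts. Counting from the other starting point leaves a barrier of 28.4 kcal/mol in electronic energy above the minimum at the reactant end of the path at ωB97M-V/def2-TZVP//B3LYP-D3(BJ)/def2-SVP in the gas phase.

Then the level, same geometries throughout: on the geometries optimised at B3LYP-D3(BJ)/def2-SVP, the saddle point's and those of the minima on both sides, the barrier in electronic energy above the reactant at its lowest located minimum in the gas phase comes to 21.5 kcal/mol at B3LYP-D3(BJ)/def2-SVP, 22.1 kcal/mol at B3LYP/6-31G(d), 25.9 kcal/mol at M06-2X/6-31G(d), 23.3 kcal/mol at PBE0-D3(BJ)/def2-SVP and 29.6 kcal/mol at ωB97M-V/def2-TZVP. As a shift, set against B3LYP-D3(BJ)/def2-SVP, M06-2X/6-31G(d)//B3LYP-D3(BJ)/def2-SVP raises the barrier, counted from the reactant at its lowest located minimum, by 4.4 kcal/mol, both in electronic energy in the gas phase. Likewise, set against B3LYP-D3(BJ)/def2-SVP, PBE0-D3(BJ)/def2-SVP//B3LYP-D3(BJ)/def2-SVP raises the barrier, counted from the reactant at its lowest located minimum, by 1.8 kcal/mol, both in electronic energy in the gas phase.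

Solvent models come at the end. For acetonitrile, going from the gas phase to the SMD (solvation model based on density) continuum model of acetonitrile at B3LYP-D3(BJ)/def2-SVP, in electronic energy, lowers the barrier, counted from the reactant at its lowest located minimum, by 1.1 kcal/mol. For toluene, going from the gas phase to the SMD (solvation model based on density) continuum model of toluene at B3LYP-D3(BJ)/def2-SVP, in electronic energy, moves the barrier, counted from the reactant at its lowest located minimum, by 1.0 kcal/mol, which counts as about the same.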